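`[CH2:8]=[S+:2][O-:1].C[C:9](C)=[CH:4]C(F)(F)F`

Five atoms make up the ring in which the bonds change: O1, S2 and C8 from one molecule, C4 and C9 from the other, in `[CH2:8]=[S+:2][O-:1].C[C:9](C)=[CH:4]C(F)(F)F>>C[C:9]1(C)[O:1][S:2][CH2:8][C@@H:4]1C(F)(F)F`.

The step drawn here, read from left to right, is a 1,3-dipolar cycloaddition of a sulfine (a thiocarbonyl oxide) to an alkene.

What is the three-atom partner? It is the sulfine `[CH2:8]=[S+:2][O-:1]`. Its carbon end, C8, is a methylene end, doubly bonded to S2. S2 carries a positive formal charge, and O1, the other end of the chain, carries a negative one.

What is the two-atom partner? It is the alkene `C[C:9](C)=[CH:4]C(F)(F)F`, whose double bond is C4-C9. C9 bears two methyl groups. C4 bears one hydrogen and the trifluoromethyl group.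

What stands on the product side? There is one neutral molecule, `C[C:9]1(C)[O:1][S:2][CH2:8][C@@H:4]1C(F)(F)F`, a saturated ring of five atoms in which oxygen and sulfur are neighbours. The formal charges on S2 and O1 are gone. C4 is drawn as a stereocentre.

Which bonds are new? C8-C4 forms between the methylene end and the carbon with the trifluoromethyl group. O1-C9 forms between the oxygen end and the carbon with the two methyl groups.

Which drawn double bonds are gone? C8-S2 drops to a single bond, and C4-C9 drops to a single bond.

Each reaction energy is the difference between the separate, relaxed molecules of the two sides: what the product side has, less what the reactant side has; throughout this class two molecules become one; geometries, harmonic frequencies and energies are all computed at B3LYP-D3(BJ)/def2-SVP in the gas phase. In electronic energy the reaction energy is -48.2 kcal/mol, with zero-point energy -43.0 kcal/mol: this step's correction comes to +5.2 kcal/mol. Every vibration keeps some energy even at absolute zero, its zero-point energy; one molecule made from two has more vibrations than the two had together. Taking every class together, over 22,029 computed steps in which two molecules become one, none larger than 28 non-hydrogen atoms, the corrections centre on a median of +4.5 kcal/mol, with four in five between +3.4 kcal/mol and +5.6 kcal/mol; for a similar step of a class not counted here: add 4.5 kcal/mol to its electronic reaction energy; margin 1.1 kcal/mol. That margin comes from the classes counted, most of them cycloadditions, and holds less often outside them. Within the class, over 512 counted steps, the correction has its median at +4.7 kcal/mol; +4.3 kcal/mol to +5.1 kcal/mol holds four of five; this step lies over that range. With the class known, add 4.7 kcal/mol to a further step's electronic reaction energy to get the one with zero-point energy, with a margin of 0.4 kcal/mol, that range's farthest reach from its median; a margin here is on the correction alone, not on the reaction energy's own accuracy. For this step the count of molecules alone leads to -43.7 kcal/mol, the calculation to -43.0 kcal/mol: a gap of 0.7 kcal/mol, inside the count's margin of 1.1 kcal/mol. By the class's rule the estimate is -48.2 kcal/mol plus 4.7 kcal/mol, or -43.5 kcal/mol: a gap of 0.5 kcal/mol to the computed -43.0 kcal/mol, outside that rule's margin of 0.4 kcal/mol; of the two the class's rule lands nearer. A basis as small as def2-SVP describes oxidised sulfur poorly. This step's electronic reaction energy is better taken from ωB97M-V/def2-TZVP, which on the same geometries gives -38.6 kcal/mol.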